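The question is which bonds are made and which are lost in `C=CC[N+:1](=[CH2:2])[O-:5].O=C1OC[CH:3]=[CH:9]1>>C=CC[N:1]1[CH2:2][C@@H:9]2C(=O)OC[C@@H:3]2[O:5]1`.

As drawn, from left to right, this step is a 1,3-dipolar cycloaddition of a nitrone to an alkene.

Two bonds form, C2-C9 and O5-C3, and no bond is lost outright. C2-N1 drops to a single bond, and C9-C3 drops to a single bond. The left-hand molecule is a nitrone: N1 carries a formal positive charge, a double bond to the methylene carbon C2, a single bond to O5, which carries a formal negative charge, and an allyl group. The right-hand molecule is a five-membered lactone whose ring holds the carbonyl carbon, the ring oxygen, a methylene carbon and the alkene carbons C3 and C9. C9 stands next to the carbonyl carbon, C3 stands next to the methylene carbon, and each bears one hydrogen. The product is one neutral molecule with two fused five-membered rings. The new ring runs through N1, C2, C9, C3 and O5, and it shares C9 and C3 with the lactone. N1 and O5 carry no formal charge there. C9 and C3 are drawn as stereocentres.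

The comparison is of electronic energies in the gas phase; both levels are run on one set of geometries, from B3LYP-D3(BJ)/def2-SVP; by reaction energy is meant the difference between the separate, relaxed molecules of the two sides. The reaction energy of this step is -33.0 kcal/mol at M06-2X/def2-TZVP, -34.4 kcal/mol at ωB97M-V/def2-TZVP: a shift of -1.4 kcal/mol. Among the 482 steps counted for this class, the shift has its median at -1.6 kcal/mol; -2.5 kcal/mol to -0.8 kcal/mol holds eight of ten; this step, one of those counted, lies inside that span. For a further step of this class, the reaction energy at ωB97M-V/def2-TZVP is estimated as the one at M06-2X/def2-TZVP less 1.6 kcal/mol, allowing 0.9 kcal/mol, that span's farthest reach from its median; what the margin covers is the shift's spread among the counted steps, not the error of either level. For this step the rule yields -33.0 kcal/mol less 1.6 kcal/mol, that is -34.6 kcal/mol, against -34.4 kcal/mol at ωB97M-V/def2-TZVP; the difference, 0.2 kcal/mol, is inside the margin.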